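What happens to the five-membered ring in `N[C:3]1=[CH:1]C[C:7](=O)[N:2]1N>>N/[C:3]([C@H:1]1C[C:7]1=O)=[N:2]\N`, and how high is the barrier of this step?

The ring of atoms in which the bonds change is made of C1, C3, N2 and C7, four atoms at the saddle point. A carbon-carbon bond forms, a carbon-nitrogen bond breaks, a carbon-nitrogen single bond becomes a double bond and a carbon-carbon double bond becomes a single bond: this pattern the step shares with the other members of its class, steps that start from one molecule, all from two public data sets, all recomputed at one level. For the class it counts which bonds change and which of them share an atom, nothing else in the molecule; no member has more than 10 non-hydrogen atoms.

Let us start with the reactant, a neutral molecule built on a five-membered ring of four carbons and one nitrogen. Going round it, N2 is bonded to C3, C3 carries a double bond to C1, C1 is bonded to a methylene carbon, that methylene carbon is bonded to the carbonyl carbon C7, and C7 is bonded to N2. C1 bears one hydrogen. C3 bears an amino group, and N2 bears a second amino group. C7 and N2 make up a cyclic amide link.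

In this step the new bond C7-C1 forms between the carbonyl carbon and the ring carbon with the hydrogen. N2-C7 breaks, which opens the amide link. N2-C3 rises to a double bond, and C3-C1 drops to a single bond.

The product is a cyclopropanone, its three-membered ring made of C1, C7 and the methylene carbon. C1 now bears C3 as a substituent outside the ring, and N2 is part of an open chain.

One level throughout, B3LYP-D3(BJ)/def2-SVP, geometries and harmonic frequencies included; 298.15 K, an ideal gas at 1 atm; in this class one molecule passes through the saddle point; each barrier is taken from the minimum at the reactant end of the path. A free energy of activation holds more than the electronic barrier: the changes in zero-point energy and thermal enthalpy, and the entropy change times minus the temperature. This step's barrier goes from 63.3 kcal/mol in electronic energy to 60.7 kcal/mol in free energy: by -2.6 kcal/mol. The entropy term alone comes to -0.4 kcal/mol: a single molecule keeps its translation and nearly all its rotation on the way to the saddle point. 194 steps of the class are counted: their median correction is -1.7 kcal/mol, and four of five run from -3.4 kcal/mol to -0.6 kcal/mol; this step's correction lies inside that range. With only the electronic barrier of a further step in hand: take off 1.7 kcal/mol, keep 1.7 kcal/mol as margin; at least four of five counted steps lay inside. Here: 63.3 kcal/mol less 1.7 kcal/mol leaves 61.6 kcal/mol, against 60.7 kcal/mol computed: 0.9 kcal/mol apart, inside the margin.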